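What changes between the two sides of this step, atom by atom?

Start with the groups on and next to the reacting atoms, as drawn: `C[N:9]=[N+:3]=[N-:6].CC[C:7](C(=O)OC)=[CH2:1]>>CC[C@:7]1(C(=O)OC)[N:9](C)[N:3]=[N:6][CH2:1]1`.

On the left stand two molecules. One is methyl azide, a chain of three nitrogens in which N9 carries the methyl group, N3 in the middle bears a formal plus charge and N6 at the end bears a formal minus charge. The other is an alkene with a C7-C1 double bond: C7 carries an ethyl group and a methyl ester group, and C1 is a bare methylene end.

As drawn, from left to right, this step is a 1,3-dipolar cycloaddition of an azide to an alkene.

On the right stands one molecule, a ring of five atoms, C7, N9, N3, N6 and C1, with no formal charges. Two bonds are new on this side: N9-C7 forms, and N6-C1 forms. No atom leaves either molecule. C7-C1 drops to a single bond, and N9-N3 drops to a single bond as well. The double bond of the ring lies between N3 and N6. N9 carries the methyl group and its two ring neighbours. C7 bears N9, C1, the ethyl group and the ester group, and the drawing gives it one defined configuration. C1 is a ring methylene between C7 and N6.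

By reaction energy is meant the difference between the separate, relaxed molecules of the two sides; all energies are electronic energies in the gas phase; the two levels differ in how the energy is computed, not in the structures: the geometries are those of B3LYP-D3(BJ)/def2-SVP.

At B3LYP/def2-SVP this step's reaction energy is -17.8 kcal/mol; at B3LYP-D3(BJ)/def2-SVP it is -26.0 kcal/mol; the shift is -8.2 kcal/mol.

Among the 636 steps counted for this class, shifts run from -9.2 kcal/mol to -6.0 kcal/mol in eight cases of ten, with a median of -7.5 kcal/mol; among those counted, this step lies inside that span.

Given a further step of the class, the class's rule gives that step's reaction energy at B3LYP-D3(BJ)/def2-SVP as the one at B3LYP/def2-SVP less 7.5 kcal/mol, allowing 1.7 kcal/mol, as far as that span reaches from the median; the margin tells how well the one level can stand in for the other in this class, not how accurate either is.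

Applied to this step, the rule turns -17.8 kcal/mol into -25.3 kcal/mol (less 7.5 kcal/mol); at B3LYP-D3(BJ)/def2-SVP the calculation gives -26.0 kcal/mol; the two values lie 0.7 kcal/mol apart, inside the margin.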